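Drawn as `C/[N+:9]([CH2-:6])=[CH:7]/C.C[C:2](C)=[CH:1]C(F)F>>C[N:9]1[CH2:6][C@H:1](C(F)F)[C:2](C)(C)[C@H:7]1C`, the difluoromethyl member joins the dipole `[CH2-:6]/[N+:9](C)=[CH:7]\C` to the alkene `C[C:2](C)=[CH:1]C(F)F`. In the dipole, C6 is the methylene end, C7 bears a methyl group, and N9 between them carries a methyl group of its own. In the alkene, C2 carries two methyl groups and C1 carries the difluoromethyl group. The other member, `C/[N+:9]([CH2-:6])=[CH:7]/C.C[C:2](C)=[CH:1]CC#N>>C[N:9]1[CH2:6][C@@H:1](CC#N)[C:2](C)(C)[C@@H:7]1C`, has a cyanomethyl group on C1 in its place, and a methylene stands between C1 and the cyano group. Bonds C7-C2 and C6-C1 form and C2-C1 and C7-N9 drop to single bonds, so a five-membered ring closes through N9. The one change therefore sits on an atom that gains a bond.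

The forecaster reasoned that both groups would withdraw electron density by induction and lower the empty orbital of the alkene. It argued that the two fluorine atoms would act through a single bond from C1. The forecaster thought that the empty carbon-fluorine orbitals could pull the accepting orbital down further. The forecaster assumed that the intervening methylene would attenuate the pull of the cyano group. It concluded that the difluoromethyl alkene should be the better acceptor and should react with the lower barrier. The forecaster expected the gap to stay within what alkenes of like substitution would usually show.

Here the level is ωB97M-V/def2-TZVP//B3LYP-D3(BJ)/def2-SVP in the gas phase, energies are told in electronic energy and a barrier is measured from the separated molecules, save where something else is named. On the ordering of the two members, the blind forecast that the difluoromethyl member would have the lower barrier holds: the barrier in electronic energy above the separated molecules at ωB97M-V/def2-TZVP//B3LYP-D3(BJ)/def2-SVP in the gas phase for the difluoromethyl member, 1.9 kcal/mol, is lower than that for the cyanomethyl member, 5.6 kcal/mol. The blind forecast of 1.5 kcal/mol for the gap by which the difluoromethyl member would lie below the other, both barriers taken in electronic energy above the separated molecules at ωB97M-V/def2-TZVP//B3LYP-D3(BJ)/def2-SVP in the gas phase, came out 2.2 kcal/mol too small. In the calculation, the barrier in electronic energy above the separated molecules at ωB97M-V/def2-TZVP//B3LYP-D3(BJ)/def2-SVP in the gas phase of the difluoromethyl member lies 3.7 kcal/mol below that of the cyanomethyl member.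

For the transition states, by bond order is meant the Wiberg bond order in the IAO basis, at B3LYP-D3(BJ)/def2-SVP. The varied group stands on C1. The bond to ask about next is C6-C1, and here C6-C1 at the transition state of the cyanomethyl member, 2.45 Å, is shorter than that bond at the transition state of the difluoromethyl member, 2.49 Å. Turning to the other forming bond, C7-C2, the two members are about the same in the C7-C2 distance, the share of its change in bond order that C7-C2 has made and the share of its change in bond order that C6-C1 has made, all at the transition state. Within the cyanomethyl member, C6-C1 and C7-C2 are about equally far along at the transition state of the cyanomethyl member. Within the difluoromethyl member, C7-C2 and C6-C1 are about equally far along at the transition state of the difluoromethyl member. On the position along the path, the transition state is early in both members.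

Where the step ends, the reaction energy in electronic energy between the separate, relaxed molecules of the two sides at ωB97M-V/def2-TZVP//B3LYP-D3(BJ)/def2-SVP in the gas phase for the difluoromethyl member, -71.9 kcal/mol, is lower than that for the cyanomethyl member, -70.6 kcal/mol. Beside all this stands one further pair of barriers: the barrier in electronic energy above the separated molecules at B3LYP-D3(BJ)/def2-SVP in the gas phase for the difluoromethyl member, -3.4 kcal/mol, is lower than that for the cyanomethyl member, 1.6 kcal/mol.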